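`[H]/[N:8]=[CH:9]\N.C/[CH:2]=[CH:7]\[CH2:5]C`

Note to self, groups first. The one partner is formamidine: C9 carries an amino group and one hydrogen, N8 carries one hydrogen, and C9-N8 is drawn as a double bond. The other partner is a cis pentene: C2 carries a methyl group and one hydrogen, C7 carries one hydrogen, and C2-C7 is drawn as the double bond. C5 is the carbon next to that double bond, on the C7 side, and it carries a methyl group and two hydrogens, one of them H5.

The step as drawn: `[H]/[N:8]=[CH:9]\N.C/[CH:2]=[CH:7]\[CH2:5]C>>C[CH:2]([CH:9](N)[NH2:8])/[CH:7]=[CH:5]\C`.

Steps of two public data sets, computed anew, with the same pattern of forming, breaking and order-changing bonds between the same elements make up its class.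

Two molecules enter and one leaves, with nothing split off. On the carbon skeleton, C9-C2 forms, joining the two partners. On the hydrogen side, C5-H5 breaks and N8-H5 forms. Three further bonds change order: C9-N8 drops to a single bond, C2-C7 drops to a single bond, and C7-C5 rises to a double bond. At the saddle point the reacting atoms C2, C7, C5, H5, N8 and C9 form a ring of six atoms. The amino group on C9, both methyl groups, the hydrogen on N8 and the hydrogen on C7 stay where they are drawn, and none of their bonds is on the list of changes.

New in the product: C9 now bears two amino groups, one of them N8 with the former H5 on it, along with one hydrogen and C2. C2 is now a saturated carbon bearing its methyl group, one hydrogen, C9 and C7. The double bond now lies between C7 and C5, and C5 keeps its methyl group and one hydrogen.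

Both barriers are electronic energies in the gas phase, counted from the separated molecules, on geometries from B3LYP-D3(BJ)/def2-SVP.

The barrier of this step: 40.3 kcal/mol at B3LYP/def2-SVP; 32.7 kcal/mol at B3LYP-D3(BJ)/def2-SVP; the move, -7.6 kcal/mol.

The 52 steps of its class computed alike show -6.9 kcal/mol in the median for that change, eight of ten between -8.7 kcal/mol and -5.7 kcal/mol: this step lies inside that span.

Add the class's median to a barrier at B3LYP/def2-SVP: in eight of ten or more of these steps the sum lay within 1.8 kcal/mol of the barrier at B3LYP-D3(BJ)/def2-SVP; on a next step of the class allow for as much.

For this step the sum is 33.4 kcal/mol and the barrier at B3LYP-D3(BJ)/def2-SVP 32.7 kcal/mol: 0.7 kcal/mol apart, within the allowance; with nothing added the two barriers lie 7.6 kcal/mol apart; this step is one of the 52 steps counted.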